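Take the reactant end of the path, before any bond has started to change. The step as drawn runs `COC(=O)[C:7]1=[CH:6][C@@H:9]2[C@H](C)[C@@H]([N+](=O)[O-])[C@H:4]1[O:8][C:3]2=O>>COC(=O)[C:7]1=[CH:4][C@H]([N+](=O)[O-])[C@@H](C)[CH:9]=[CH:6]1.O=[C:3]=[O:8]`. The step drawn here, read from left to right, is a retro-Diels-Alder loss of carbon dioxide from the bicyclic adduct of a 2-pyrone and an alkene.

The reactant is a single molecule with two bridgehead carbons, C4 and C9, each carrying one hydrogen, and three bridges of two atoms each running between them. One bridge is the ring alkene: C7 is bonded to C4, C6 is bonded to C9, and C7 and C6 share the double bond. C7 bears the methyl ester group, and C6 bears one hydrogen. Another bridge is a saturated pair of ring carbons: the carbon bonded to C4 bears the nitro group, and the carbon bonded to C9 bears the methyl group. The remaining bridge is the lactone unit: O8 is bonded to C4, C3 is bonded to C9, O8 and C3 are bonded to each other, and C3 carries the carbonyl oxygen. Each of the two carbon bridges, closed through C4 and C9, completes a six-membered carbocycle with the other.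

Two molecules stand on the right of the arrow. One is carbon dioxide, built from C3, O8 and the carbonyl oxygen. The other is a six-membered carbocycle, a cyclohexadiene that keeps the six carbons of the ring drawn in the reactant and still carries the methyl ester, nitro and methyl groups.

Getting from one side to the other takes two broken bonds: C9-C3 breaks and C4-O8 breaks, and these two are the whole link between the lactone unit and the carbocycle. The remaining changes lie in the bonds that stay. C9-C6 rises to a double bond. C7-C4 rises to a double bond. C6-C7 drops to a single bond. O8-C3 rises to a double bond. The diene in the product thus runs C4, C7, C6, C9, with the methyl ester group on the inner carbon C7, and the nitro-bearing and methyl-bearing carbons close the ring between its two ends. How far have C9-C3 and C4-O8 come at the saddle point, and where does that place this step among its class?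

At B3LYP-D3(BJ)/def2-SVP in the gas phase: electronic energies, counted from the minimum at the reactant end of the path; a bond's progress is the share made of its change in Wiberg bond order between the path's two ends. This step's barrier is 32.0 kcal/mol and its reaction energy -9.9 kcal/mol. The saddle point in numbers: C9-C3 1.83 Å (bond order 0.55) and C4-O8 2.11 Å (bond order 0.30). The 246 steps of its class, computed alike, have a median of 54% for how far the two breaking bonds have come at the saddle point, and eight of ten lie between 53% and 55%; here it is 54% on the mean: this step lies at that median. These steps split at their median reaction energy, -9.5 kcal/mol: the more downhill half has its saddle points at a median of 54%, the other half at 54%: within a point of each other: in this class the two halves do not part; this step is of the more downhill half. Beside two other classes computed alike, from the most downhill on, each with its median reaction energy and the median of how far the bonds have come at its saddle points: 259 steps of the kind a loss of carbon dioxide from a dioxazolone to an isocyanate (the Lossen type): -46.1 kcal/mol, 45%; this step's own class, 246 steps: -9.5 kcal/mol, 54%; 509 steps of the kind a Cope rearrangement: -2.0 kcal/mol, 49%. In 0 of every 100 steps of this step's class the bond that stands in C9-C3's place is further along at the saddle point than the one in C4-O8's, in 100 the other way round; in 0 the two are level or no call can be made; in this step C4-O8 is the further along. On a next step of this step's class allow for one point to either side of the class's median: eight of ten or more of its steps lie within that.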